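In `c1c(/C=N/Nc2[c:7]c(N(C(OCC)=O)C[CH:4]=[CH2:1])nc(c2N)N)cccc1>>c1ccccc1/C=N/Nc1c(c(nc2N(C(=O)OCC)C[C@H:4]([c:7]21)[CH2:1])N)N`, C7 is a pyridine ring carbon with an open valence. One neighbour of C7 is the ring carbon bearing the carbamate nitrogen, and the other is the ring carbon bearing the hydrazone chain. The carbamate nitrogen also carries the allyl group, whose inner alkene carbon is C4 and whose terminal methylene is C1. Two amino groups sit on the remaining ring carbons.

The reaction is a five-membered ring closure by an aryl radical onto an allyl group.

One bond forms, C4-C7. The C1-C4 double bond falls to a single bond, and the open valence in the product stands on C1.

The forecaster pictured C7 as a sigma radical with its unpaired electron in the ring plane, among the most reactive carbon radicals. It reasoned that a new sigma bond replacing a pi bond should make the addition strongly exothermic, so that the transition state would be early. The forecaster thought the short tether and a twist of the allyl group would add a little to the barrier. It expected the tether to pull the forming bond somewhat shorter than in an intermolecular addition.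

Turning to the geometry, the calculation yields C1-C4 of length 1.32 Å at the reactant end, next to C1-C4 measuring 1.34 Å in the transition structure and C4-C7 measuring 2.34 Å in the transition state. The forecast of 2.32 Å for C4-C7 proved 0.02 Å too short. The closed ring carries C4-C7 at 1.51 Å in the path's last minimum, beside a C1-C4 distance of 1.49 Å at the path's product end.

Now the energies. Values are gas-phase electronic energy, counted from the path's first minimum. Behind both energies and geometries stands a neural network potential named OrbMol v2.

This ring closure comes out with a 2.0 kcal/mol barrier. The blind guess of 5.0 kcal/mol for the barrier lay 3.0 kcal/mol too high. The step as a whole has a -36.6 kcal/mol reaction energy from start to end of the path. The path was followed from one initial conformer. The potential approximates ωB97M-V in def2-TZVPD.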